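I start with the azide, `COC(=O)C[N:6]=[N+:9]=[N-:2]`. Its inner end N6 carries a methylene, and that methylene carries the methyl ester. N9 sits in the middle of the azide. N2 is the bare terminal nitrogen, with nothing on it. Now the alkyne, `FC(F)C[C:8]#[CH:4]`. C8 carries the difluoroethyl group. C4 is the terminal alkyne carbon and bears only a hydrogen. Each molecule has one substituted end and one bare end. Neither the ester nor the difluoromethyl end takes part in any bond change.

I bring the two molecules together and see two ways to line them up. Each way makes two nitrogen-carbon bonds. Here is one of them: `COC(=O)C[N:6]=[N+:9]=[N-:2].FC(F)C[C:8]#[CH:4]>>COC(=O)C[n:6]1[n:9][n:2][c:8](CC(F)F)[cH:4]1`. N6-C4 forms, N2-C8 forms, and the product is `COC(=O)C[n:6]1[cH:4][c:8](CC(F)F)[n:2][n:9]1`. I call this the substituted carbon at terminal nitrogen path. The other way swaps the alkyne ends. N6-C8 forms, N2-C4 forms, and the product is `COC(=O)C[n:6]1[n:9][n:2][cH:4][c:8]1CC(F)F`. I call that the substituted carbon at substituted nitrogen path. Each product is drawn with a ring of five atoms. I check where the chains land. On the substituted carbon at terminal nitrogen path, C4 stands between N6 and C8. On the other path, C8 is bonded directly to N6. The two chains then sit on neighbouring ring atoms.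

So the fork is clear, and the bonds differ only in their partners. What would the structures alone lead one to think? The forecaster reasoned that two effects would point the same way. The forecaster reasoned that the difluoroethyl group and the ester-bearing methylene would approach each other across the forming bond if C8 met N6. It reasoned, mistakenly, that N2 would carry the nucleophilic character of the azide and that N6 would be the electrophilic end; in an azide the substituted nitrogen is the nucleophilic end and the terminal nitrogen the electrophilic one. The forecaster thought that the difluoromethyl group would withdraw electron density from the alkyne through its methylene. It reasoned that C4 would then best accept electrons and that C8 would be matched with N2. On its mistaken view of the azide, the forecaster thought that the ester would strengthen the electrophilic character of N6 somewhat. The forecaster expected that the substituted carbon at terminal nitrogen path would have the lower barrier.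

For the energies from here on, unless the sentence names something else, read every energy as electronic energy at ωB97M-V/def2-TZVP on geometries from B3LYP-D3(BJ)/def2-SVP in the gas phase and every barrier as measured from the separated molecules. As to the two barriers, the blind forecast that the substituted carbon at terminal nitrogen path would have the lower barrier does not hold: the barrier in electronic energy above the separated molecules at ωB97M-V/def2-TZVP//B3LYP-D3(BJ)/def2-SVP in the gas phase on the substituted carbon at terminal nitrogen path, 19.1 kcal/mol, and that on the substituted carbon at substituted nitrogen path, 19.3 kcal/mol, are about the same. Between the two saddle points, the barrier in electronic energy above the separated molecules at ωB97M-V/def2-TZVP//B3LYP-D3(BJ)/def2-SVP in the gas phase of the substituted carbon at substituted nitrogen path and that of the substituted carbon at terminal nitrogen path lie 0.2 kcal/mol apart, which counts as about the same. The substituted carbon at terminal nitrogen path and the substituted carbon at substituted nitrogen path lie too close to name a winner.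

And the two products? The reaction energy in electronic energy between the separate, relaxed molecules of the two sides at ωB97M-V/def2-TZVP//B3LYP-D3(BJ)/def2-SVP in the gas phase on the substituted carbon at terminal nitrogen path, -76.3 kcal/mol, and that on the substituted carbon at substituted nitrogen path, -76.3 kcal/mol, are about the same.

Now I look inside the transition states. By bond order is meant the Wiberg bond order in the IAO basis, by charge the IAO charge, at B3LYP-D3(BJ)/def2-SVP. On the substituted carbon at terminal nitrogen path, the reacting atoms form a ring of five atoms at the transition state. Where on the way do the two paths stand? The transition state is early in both paths.

I take the forming bonds next, and I begin with the substituted carbon at terminal nitrogen path. N6-C4 and N2-C8 are about equally far along at the transition state of the substituted carbon at terminal nitrogen path. I want one number for each path on this question, and the calculation has it: the synchronicity at the transition state of the substituted carbon at substituted nitrogen path, 0.91, is smaller than that at the transition state of the substituted carbon at terminal nitrogen path, 0.97. Then I set the paths side by side on the remaining measures. The two paths are about the same in the mean share of their change in bond order that the two forming bonds have made, the charge on N6 and the charge on N2, all at the transition state.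

That leaves the alkyne carbons, where the two paths put different partners. The calculation has C4 with a charge of -0.18 e at the transition state of the substituted carbon at terminal nitrogen path and C8 with a charge of -0.04 e. The other path has C8 with a charge of 0.00 e at the transition state of the substituted carbon at substituted nitrogen path and C4 with a charge of -0.22 e.

I end with a second set of energies for the same two saddle points. The barrier in electronic energy above the separated molecules at B3LYP-D3(BJ)/def2-SVP in the gas phase on the substituted carbon at terminal nitrogen path, 13.1 kcal/mol, is higher than that on the substituted carbon at substituted nitrogen path, 11.7 kcal/mol.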